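Let us put the step on the board: `C1COC([C:2]2=[CH:1][CH:7]=[CH:8][C@H:5]2[SiH3:6])O1>>C1COC([C:2]2=[CH:5][C@H:8]([SiH3:6])[CH:7]=[CH:1]2)O1`. We start with the left side. The ring has five carbons. C5 carries the silyl group and a hydrogen. Its neighbour C2 carries the dioxolane ring, attached through the carbon between the two oxygens, and C2 is doubly bonded to C1. On the other side of C5 stands C8, doubly bonded to C7. Now the right side: the silyl group stands on C8, and the dioxolane ring is still on C2.

The step drawn here, read from left to right, is a [1,5]-sigmatropic shift of a silyl group around a cyclopentadiene ring.

Si6-C8 forms and Si6-C5 breaks. Around the ring, C5-C2 rises to a double bond, C7-C1 rises to a double bond, C8-C7 drops to a single bond and C1-C2 drops to a single bond.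

How high is the saddle point on the way there? And when we say "the barrier", which energy do we mean, and counted from where? Let us keep both questions open on the board and settle our terms.

Unless something else is named, barriers are counted from the reactant at its lowest located minimum and given in electronic energy, in the gas phase, at ωB97M-V/def2-TZVP//B3LYP-D3(BJ)/def2-SVP.

On that footing, the calculation gives a 14.2 kcal/mol barrier at ωB97M-V/def2-TZVP//B3LYP-D3(BJ)/def2-SVP in the gas phase, in electronic energy, above the reactant at its lowest located minimum.

Now we walk through the kinds of energy, one at a time. Zero-point energy is the vibrational energy that a molecule keeps even at absolute zero. Once we count that term, we have a 13.7 kcal/mol barrier at ωB97M-V/def2-TZVP//B3LYP-D3(BJ)/def2-SVP in the gas phase, in electronic energy with zero-point energy, above the reactant at its lowest located minimum.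

Enthalpy is the next stop, with a 13.4 kcal/mol barrier at ωB97M-V/def2-TZVP//B3LYP-D3(BJ)/def2-SVP in the gas phase, in enthalpy, above the reactant at its lowest located minimum.

Then we come to a 13.6 kcal/mol barrier at ωB97M-V/def2-TZVP//B3LYP-D3(BJ)/def2-SVP in the gas phase, in free energy (harmonic, 1 atm), above the reactant at its lowest located minimum.

Let us turn to the treatment of the low modes, which brings us to a 14.0 kcal/mol barrier at ωB97M-V/def2-TZVP//B3LYP-D3(BJ)/def2-SVP in the gas phase, in free energy (low modes after Grimme, 1 atm), above the reactant at its lowest located minimum.

What about the standard state? For the harmonic treatment, we write down a 13.6 kcal/mol barrier at ωB97M-V/def2-TZVP//B3LYP-D3(BJ)/def2-SVP in the gas phase, in free energy (harmonic, 1 M), above the reactant at its lowest located minimum.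

With the low modes treated as before, the entry on the board is a 14.0 kcal/mol barrier at ωB97M-V/def2-TZVP//B3LYP-D3(BJ)/def2-SVP in the gas phase, in free energy (low modes after Grimme, 1 M), above the reactant at its lowest located minimum.

That leaves the starting point of the count. One molecule reacts here, so there are no partners to separate, but the path has a reactant end of its own. From there we have a 14.2 kcal/mol barrier at ωB97M-V/def2-TZVP//B3LYP-D3(BJ)/def2-SVP in the gas phase, in electronic energy, above the minimum at the reactant end of the path.

Where does the step lead? The step has a 1.5 kcal/mol reaction energy at ωB97M-V/def2-TZVP//B3LYP-D3(BJ)/def2-SVP in the gas phase, in electronic energy, between the minima at the two ends of the path.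

The path also has a 2.7 kcal/mol reaction energy at B3LYP-D3(BJ)/def2-SVP in the gas phase, in electronic energy, between the minima at the two ends of the path.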